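Shown `N#CC[C@H:7]1[CH2:2][CH2:8][C:9]1=O>>N#CC[CH:7]=[C:9]=O.[CH2:2]=[CH2:8]`, the forecaster pictured a four-membered ring coming apart into two small molecules.

The step drawn here, read from left to right, is a [2+2] cycloreversion of a cyclobutanone to a ketene and an alkene.

What do the structures themselves show? The reactant `N#CC[C@H:7]1[CH2:2][CH2:8][C:9]1=O` is a four-membered ring ketone with a cyanomethyl group on one ring carbon. C7 carries that group and is bonded to C2 and to the carbonyl carbon C9, and C8 links C2 to C9. C7-C2 breaks and C8-C9 breaks. C7-C9 rises to a double bond, and C2-C8 rises to a double bond. What remains is the ketene `N#CCC=C=O` and the alkene `C=C`.

Which of the two breaking bonds should give way to the greater degree? The forecaster reasoned that C8-C9 would be the bond made first when ketene and alkene combine. It argued that this bond should therefore stay the shorter and the less broken one at the transition state. The forecaster expected C7-C2 to stretch much further. The two bonds should thus break to unequal degrees.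

How hard should the step be? The forecaster judged that two single bonds would be traded for a cumulated double bond and an alkene double bond. It reasoned that the products would lie well above the reactant in energy. The forecaster thought the cyanomethyl arm would offer no conjugation to C7. It expected the cyano group to be insulated by the methylene and the barrier to be lowered only modestly.

And the look of the transition state? The forecaster concluded that it would be late, with ketene character at C9 already substantial. It inferred a figure for the barrier and a distance for each breaking bond from the same reasoning.

How high is the step in the calculation? Barriers are counted from the minimum at the reactant end of the path; unless something else is named they are given in electronic energy, in the gas phase, at PBE0-D3(BJ)/def2-TZVP//B3LYP-D3(BJ)/def2-SVP. The overall balance comes first: the step has a reaction energy in electronic energy between the minima at the two ends of the path at PBE0-D3(BJ)/def2-TZVP//B3LYP-D3(BJ)/def2-SVP in the gas phase that comes to 32.5 kcal/mol. The climb from the reactant comes out as a barrier of 51.7 kcal/mol in electronic energy above the minimum at the reactant end of the path at PBE0-D3(BJ)/def2-TZVP//B3LYP-D3(BJ)/def2-SVP in the gas phase. The blind forecast of 55.0 kcal/mol for the barrier in electronic energy above the minimum at the reactant end of the path at PBE0-D3(BJ)/def2-TZVP//B3LYP-D3(BJ)/def2-SVP in the gas phase was 3.3 kcal/mol too high.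

How long are the breaking bonds at the saddle point? The computed structures have C7-C2 measuring 1.56 Å at the reactant end of the path and C7-C2 measuring 2.56 Å at the transition state. The forecast of 2.40 Å for C7-C2 was 0.16 Å too short. The opposite ring bond comes with C8-C9 measuring 1.53 Å at the reactant end of the path and C8-C9 measuring 1.76 Å at the transition state. The forecast of 2.00 Å for C8-C9 was 0.24 Å too long.

What do the four bonds look like in electronic terms at that point? Charges are IAO charges and bond orders are Wiberg bond orders in the IAO basis, at B3LYP-D3(BJ)/def2-SVP. The two bonds on their way out show a C7-C2 bond order of 0.28 at the transition state and a C8-C9 bond order of 0.59. The two bonds heading for the ketene and the alkene show a C7-C9 bond order of 1.39 and a C2-C8 bond order of 1.34.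

What motion carries the molecule across the saddle point? The calculation locates a single imaginary frequency of 326i cm-1 there. The path has a single stage. Of the stretching of the two breaking bonds in the imaginary mode, C7-C2 makes up 15%, and of the stretching of the two breaking bonds in the imaginary mode, C8-C9 makes up 85%.

How does the charge on the ring carbons respond? On C7 the computed pair is a charge of -0.16 e on C7 at the reactant end of the path and a charge of -0.24 e on C7 at the transition state. C2 carries a charge of -0.25 e on C2 at the reactant end of the path and a charge of -0.16 e on C2 at the transition state. C8 has a charge of -0.31 e on C8 at the reactant end of the path and a charge of -0.28 e on C8 at the transition state. The carbonyl carbon holds a charge of 0.39 e on C9 at the reactant end of the path and a charge of 0.34 e on C9 at the transition state.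

The last question is how far the reaction has come at the saddle point. Along the path C7-C2 changes before C8-C9, and at the transition state, C7-C2 is further along than C8-C9. C7-C2 stands at 71% of its change in bond order at the transition state, while C8-C9 stands at 39% of its change in bond order. The pair of breaking bonds shows a synchronicity of 0.71 at the transition state. The two breaking bonds have made 55% of their change in bond order on average at the transition state. The blind forecast that the transition state would be late does not hold: this is a central transition state.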